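Look at the groups on the reacting atoms in `C[S@+:2]([CH2-:4])[CH2:6][CH2:5]c1cccc(F)c1>>C[S:2][CH3:4].Fc1cccc([CH:5]=[CH2:6])c1`: C5 carries a phenyl ring with fluorine in the meta position, and S2 carries a methyl group. As drawn, from left to right, this step is an alpha',beta elimination of a free sulfonium ylide over five centres, the ylide carbon taking the beta hydrogen, giving an alkene and a sulfide.

What do you have on the left? One molecule, the sulfonium ylide `[CH2-:4][S@@+:2](C)[CH2:6][CH2:5]c1cccc(F)c1`. S2 bears the formal positive charge, and C4, the methylene carbon bonded to it, bears the formal negative charge; the molecule as a whole is neutral. C6 is a methylene carbon linking S2 to C5, and C5 holds H5. What do you have on the right? Two neutral molecules, with no formal charge on any atom. One is dimethyl sulfide, `C[S:2][CH3:4]`, in which C4 is a methyl carbon carrying the former H5. The other is meta-fluorostyrene, `[CH2:6]=[CH:5]c1cccc(F)c1`, in which C5 and C6 make up the vinyl group, with C6 as its methylene end. Which bond is new on the product side? H5-C4 forms. Which bonds are gone? H5-C5 breaks, and C6-S2 breaks. And between the two carbons that lost those partners? C5-C6 rises to a double bond.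

In this class one molecule becomes two; each reaction energy is the difference between the separate, relaxed molecules of the two sides: what the product side has, less what the reactant side has; the geometries, the harmonic frequencies and the energies all come from one level, B3LYP-D3(BJ)/def2-SVP in the gas phase. A correction of -1.1 kcal/mol leads from this step's reaction energy of -32.8 kcal/mol in electronic energy to -33.9 kcal/mol with zero-point energy. The correction is a change in zero-point energy, the energy that every vibration keeps even at absolute zero: one molecule ends as two, so some vibrations have turned into free motion, and the product side holds less zero-point energy. Class aside, over 8,144 computed steps in which one molecule becomes two, none larger than 24 non-hydrogen atoms, the correction has a median of -3.8 kcal/mol, and four in five lie between -5.0 kcal/mol and -2.4 kcal/mol; where no class is known, take 3.8 kcal/mol off the electronic reaction energy and keep a margin of 1.4 kcal/mol. Set apart as this class, 50 counted steps show a median correction of -1.2 kcal/mol, with -1.7 kcal/mol to -1.0 kcal/mol for four in five; this step's own correction lies inside that range. On a further step of the class the estimate of the reaction energy with zero-point energy is its electronic reaction energy less 1.2 kcal/mol, give or take 0.5 kcal/mol, as far as that range reaches from the median; the two margins come from how far the corrections scatter; the error of the level itself is in neither. Worked on this step, the rule by the count of molecules gives -36.6 kcal/mol; computed: -33.9 kcal/mol; 2.7 kcal/mol apart, outside the count's margin of 1.4 kcal/mol. With the class's median instead, -32.8 kcal/mol less 1.2 kcal/mol makes -34.0 kcal/mol, 0.1 kcal/mol away from the computed -33.9 kcal/mol, inside the class's margin of 0.5 kcal/mol; of the two the class's rule lands nearer.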